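How high is the barrier of the step `C[NH:1][CH3:8].CC(N)[CH:6]=[CH2:7]>>C[N:1]=[CH2:8].CC(N)[CH2:6][CH3:7]`, and what does its transition state look like?

The forecaster could see the structures, the bonds that change, the level and the medium, and it could see no number of the calculation. Partner A is `C[NH:1][CH3:8]`, which bears N1, H1, C8 and H8, and partner B is `[CH2:7]=[CH:6]C(C)N`, which bears C6 and C7. Read off the drawing, N1-H1 and C8-H8 break, C6-H1 and C7-H8 form, C8-N1 rises to a double bond and C6-C7 drops to a single bond. The reacting atoms N1, H1, C6, C7, H8 and C8 form a ring of six atoms at the transition state. Partner A thus hands over two hydrogens, and partner B takes the former H1 on C6 and the former H8 on C7.

From these structures the forecaster reasoned that H8 would move as a hydride-like particle to C7 and that H1 would move as a proton-like particle to C6. It thought that C7 would be the more electron-poor end and that C6 would carry a little extra electron density. It reasoned that the two transfers would reinforce each other. The forecaster argued that N1-H1 and C8-H8 would still have to break at once, with no stabilisation from conjugation in either partner. It guessed a figure for the height above the complex of the two partners from that cost.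

The forecaster expected the transfer of H8 to be the driving motion and expected the transfer of H1 to trail it. N1-H1 should then be stretched to a moderate degree at the saddle point, while C6-H1 should still be long. The forecaster reasoned that saturating C6-C7 should release more energy than forming the imine costs. The transition state should therefore sit near the middle of the path. From this the forecaster guessed one length each for N1-H1 and C6-H1 and guessed a central transition state.

The answer starts with the energy. The level is M06-2X/def2-TZVP//B3LYP-D3(BJ)/def2-SVP in the gas phase and the energies are given in electronic energy, unless something else is named; a barrier is counted from the complex of the two partners. The barrier in electronic energy above the complex of the two partners in the gas phase, always with the saddle point and the minima on both sides as optimised at B3LYP-D3(BJ)/def2-SVP, comes to 42.9 kcal/mol at B3LYP-D3(BJ)/def2-SVP, 49.5 kcal/mol at ωB97M-V/def2-TZVP and 48.1 kcal/mol at M06-2X/def2-TZVP. The blind forecast of 40.0 kcal/mol for the barrier in electronic energy above the complex of the two partners at M06-2X/def2-TZVP//B3LYP-D3(BJ)/def2-SVP in the gas phase came out 8.1 kcal/mol too low.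

The next item is what the two partners pay on the way to the saddle point: the electronic distortion energy of partner B at B3LYP-D3(BJ)/def2-SVP in the gas phase, 16.5 kcal/mol, is smaller than that of partner A, 50.1 kcal/mol. Against that stands an electronic interaction energy of -32.5 kcal/mol between the two distorted partners at the transition state at B3LYP-D3(BJ)/def2-SVP in the gas phase.

Now the geometry, beginning with the hydrogen on nitrogen. For the bond to N1, the optimised structures have an N1-H1 distance of 1.02 Å at the reactant end of the path and an N1-H1 distance of 1.22 Å at the transition state. The forecast of 1.22 Å for N1-H1 came out exactly right, which counts as a hit. For the bond from this hydrogen to C6, the path shows a C6-H1 distance of 1.10 Å at the product end of the path and a C6-H1 distance of 1.42 Å at the transition state. The forecast of 1.45 Å for C6-H1 came out 0.03 Å too long, which counts as a hit. The other hydrogen, H8, sits on C8 with a C8-H8 distance of 1.11 Å at the reactant end of the path. The transition state places it between C8 and C7, with a C8-H8 distance of 1.43 Å at the transition state and a C7-H8 distance of 1.33 Å.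

The last question is how far the bonds have come. Bond orders are Wiberg bond orders in the IAO basis and charges are IAO charges, at B3LYP-D3(BJ)/def2-SVP. The two forming bonds show C7-H8 with a bond order of 0.53 at the transition state and C6-H1 with a bond order of 0.38. At the transition state, C7-H8 is further along than C6-H1. The two breaking bonds show C8-H8 with a bond order of 0.43 at the transition state and N1-H1 with a bond order of 0.54. Charge moves between the molecules as well: partner A has given up 0.14 e of charge at the transition state, and partner B has taken up 0.14 e of charge at the transition state. On average the four forming and breaking bonds stand at 47% of their change in bond order at the transition state, and the calculation reports a synchronicity of 0.90 at the transition state. Along the path the bonds change in one stage. The blind forecast that the transition state would be central holds: this is a central transition state.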